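The question is how far the barrier of the step `C/[CH:2]=[C:5](O)\[C:4](N)=[CH:3]\N>>C[CH:2]1[CH:3](N)[C:4](N)=[C:5]1O` depends on the kind of calculation behind it, and what that says for a next step of its class. The answer starts from the groups at the reacting atoms as drawn: a methyl group on C2, a hydroxyl group on C5, an amino group on C4 and a second amino group on C3. The steps of one class all share one pattern of changing bonds between the same elements; in this step a carbon-carbon bond forms, a carbon-carbon single bond becomes a double bond and two carbon-carbon double bonds become single bonds; the members are steps that start from one molecule, taken from a public data set and computed anew. Membership goes by the changing bonds and by which of them share an atom, not by what else the molecule bears; the largest member has 10 non-hydrogen atoms. The reactant is an open chain of four carbons, running C2, C5, C4, C3, with double bonds at C2-C5 and C4-C3 joined by the single bond C5-C4: a conjugated diene. C2 and C3 are the chain ends, and each carries one hydrogen; C5 and C4 are the inner atoms and carry none. In the step, C3-C2 forms and joins the two ends. C2-C5 drops to a single bond, C4-C3 drops to a single bond, and C5-C4 rises to a double bond. At the saddle point the reacting atoms form a ring of four atoms. The product has a ring of four carbons, closed by the new bond C3-C2, in which C2 bears the methyl group and a hydrogen, C3 bears an amino group and a hydrogen, and the double bond C5-C4 carries the hydroxyl group and the other amino group. Geometries from B3LYP-D3(BJ)/def2-SVP; on them electronic energies in the gas phase, barriers from the minimum at the reactant end of the path. At B3LYP/def2-SVP this step's barrier is 36.1 kcal/mol, at B3LYP-D3(BJ)/def2-SVP 35.6 kcal/mol: a move by -0.5 kcal/mol. Of its class 388 steps are computed alike: for them that move has a median of -0.5 kcal/mol, and eight of ten lie between -1.2 kcal/mol and +0.1 kcal/mol: this step lies inside that span. The class's median move is small, -0.5 kcal/mol, so it is the allowance that counts; for a next step computed alike expect the barrier at B3LYP-D3(BJ)/def2-SVP within 0.7 kcal/mol of its barrier at B3LYP/def2-SVP plus the class's median: the sum lay that near in eight of ten or more of the steps counted. Taken as it is, this step's barrier at B3LYP/def2-SVP misses the one at B3LYP-D3(BJ)/def2-SVP by 0.5 kcal/mol; adding the median gives 35.6 kcal/mol and leaves 0.0 kcal/mol: within the allowance. This step is one of the 388 steps counted.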